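The forecaster thought first of an acyl transfer on seeing `C/C(=C\N)OC=O` next to `CC(=O)C(N)C=O`. Let us put the labelled reaction on the board so that we all point at the same atoms: `C/[C:3]([O:6][CH:1]=O)=[CH:4]\N>>C[C:3](=[O:6])[CH:4](N)[CH:1]=O`. The formyl carbon is C1, and in the reactant it hangs on the oxygen O6. O6 sits on C3, C3 is drawn with a double bond to C4, and C4 carries the amino group. In the product the formyl group stands on C4, and C3 and O6 are drawn as a ketone. What has to happen, then: C1-C4 forms, C1-O6 breaks, C3-O6 rises to a double bond, C3-C4 drops to a single bond.

Now the reasoning from the structures alone. The forecaster reasoned, mistakenly, that the amino lone pair would push electron density toward C4 and make that carbon a nucleophile; in an enamine the lone pair makes the far carbon, here C3, nucleophilic. It reasoned that the formyl carbon would be the electrophile, so, on its premise about C4, the shift should look like an attack of C4 on C1 while the oxygen lets go. The forecaster pictured a four-membered arrangement of C1, O6, C3 and C4, since O6 and C4 are attached to the same carbon. Such a shift was thought to be intrinsically costly, but the forecaster argued from the same premise that the donor on C4 and the electrophilic formyl group would polarize the process and should pull the barrier down. On the position of the saddle point, the forecaster expected an energy release from two carbonyl groups replacing an ester and an enamine, so the transition state should not be late. It reasoned also that the small ring would force both partial bonds to be stretched at once, which should give a balanced, central transition state.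

We turn to the calculation, geometry before energy. At the saddle point the reacting atoms form a ring of four atoms, and the path runs in one stage. For the new bond the optimised structure has C1-C4 at 2.06 Å at the transition state, on its way to C1-C4 at 1.53 Å at the product end of the path. The blind forecast of 2.05 Å for C1-C4 at the transition state was 0.01 Å too short, which counts as a hit. The bond to oxygen starts with C1-O6 at 1.34 Å at the reactant end of the path, and at the top we find C1-O6 at 1.74 Å at the transition state. On this distance, the forecast of 1.95 Å for C1-O6 was 0.21 Å too long.

How far have the bonds come? A word on terms before we answer: by bond order is meant the Wiberg bond order in the IAO basis, by charge the IAO charge, at B3LYP-D3(BJ)/def2-SVP. The two bonds at the migrating carbon show a C1-C4 bond order of 0.39 at the transition state and a C1-O6 bond order of 0.52. In terms of progress, C1-C4 has covered 40% of the way to its product bond order, and C1-O6 has covered 54% of the way to its product bond order. The backbone of the ring shows a C3-O6 bond order of 1.33 and a C3-C4 bond order of 1.27. Averaging over the pair, on average the two forming and breaking bonds stand at 47% of their change in bond order. As to where the saddle point lies along the path, the blind forecast that the transition state would be central holds: the transition state is central.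

That leaves the energies, and we fix the convention: barriers are counted from the minimum at the reactant end of the path; unless something else is named they are given in electronic energy, in the gas phase, at M06-2X/def2-TZVP//B3LYP-D3(BJ)/def2-SVP. The two ends of the path are linked by a -0.6 kcal/mol reaction energy in electronic energy between the minima at the two ends of the path at M06-2X/def2-TZVP//B3LYP-D3(BJ)/def2-SVP in the gas phase. Between them the migration of the formyl group has to pass a 54.0 kcal/mol barrier in electronic energy above the minimum at the reactant end of the path at M06-2X/def2-TZVP//B3LYP-D3(BJ)/def2-SVP in the gas phase. For the height of this climb, the blind forecast of 28.0 kcal/mol for the barrier in electronic energy above the minimum at the reactant end of the path at M06-2X/def2-TZVP//B3LYP-D3(BJ)/def2-SVP in the gas phase was 26.0 kcal/mol too low.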